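In `CO[C:2]#[CH:9]` the methoxy group stands on C2, and C9, the other end of the triple bond, carries a hydrogen. In `[CH:7]#[N+:8][S-:5]` the sulfur S5 stands at the end of the chain with a formal negative charge, N8 carries the formal positive charge, and C7 carries a hydrogen. The whole change as drawn is `[CH:7]#[N+:8][S-:5].CO[C:2]#[CH:9]>>CO[c:2]1[s:5][n:8][cH:7][cH:9]1`.

As drawn, from left to right, this step is a 1,3-dipolar cycloaddition of a nitrile sulfide to an alkyne.

Which bonds change? Two bonds form, C7-C9 and S5-C2. C7-N8 and C9-C2, each triple as drawn, are ring bonds in the product. The product, `COc1ccns1`, has a five-membered ring with the methoxy group on it.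

What might one foresee from these structures alone? The forecaster reasoned that the dipole was reactive and short-lived, and it expected the methoxy group on C2 to lower the barrier somewhat. The forecaster judged that a high-energy dipole closing to an aromatic ring should run downhill. It also thought the sulfur dipole a less stable starting point than its oxygen analogue.

How high is the barrier? Now for the number itself. Barriers are counted from the separated molecules; unless something else is named they are given in electronic energy, in the gas phase, at ωB97M-V/def2-TZVP//B3LYP-D3(BJ)/def2-SVP. For this step the calculation gives a barrier in electronic energy above the separated molecules at ωB97M-V/def2-TZVP//B3LYP-D3(BJ)/def2-SVP in the gas phase that comes to 11.2 kcal/mol. The blind forecast of 11.0 kcal/mol for the barrier in electronic energy above the separated molecules at ωB97M-V/def2-TZVP//B3LYP-D3(BJ)/def2-SVP in the gas phase lies 0.2 kcal/mol under the calculated value and counts as a hit.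

Is that the only way to quote the same saddle point? Two partners allow a second count. The calculation then arrives at a barrier in electronic energy above the complex of the two partners at ωB97M-V/def2-TZVP//B3LYP-D3(BJ)/def2-SVP in the gas phase that comes to 16.4 kcal/mol.

How far apart do the two starting points lie? Counted from the complex of the two partners the barrier in electronic energy at B3LYP-D3(BJ)/def2-SVP in the gas phase is 6.3 kcal/mol higher than counted from the separated molecules. Keep basis-set superposition in mind: with a double-zeta basis, partners that sit close use each other's basis functions, so the complex and the saddle point both come out a few kcal/mol too low relative to the separated molecules.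

What do other levels give on the same geometries? The barrier in electronic energy above the separated molecules in the gas phase, always with the saddle point and the minima on both sides as optimised at B3LYP-D3(BJ)/def2-SVP, comes to 7.7 kcal/mol at B3LYP-D3(BJ)/def2-SVP, 11.8 kcal/mol at B3LYP/6-31G(d), 8.5 kcal/mol at PBE0-D3(BJ)/def2-TZVP, 11.1 kcal/mol at ωB97X-D/def2-SVP and 11.2 kcal/mol at ωB97M-V/def2-TZVP. Each of these can be read as a shift against the geometry's own level. First, in electronic energy in the gas phase, the change from B3LYP-D3(BJ)/def2-SVP to B3LYP/6-31G(d)//B3LYP-D3(BJ)/def2-SVP raises the barrier, counted from the separated molecules, by 4.2 kcal/mol. Next, in electronic energy in the gas phase, the change from B3LYP-D3(BJ)/def2-SVP to PBE0-D3(BJ)/def2-TZVP//B3LYP-D3(BJ)/def2-SVP moves the barrier, counted from the separated molecules, by 0.8 kcal/mol, which counts as about the same. Last, in electronic energy in the gas phase, the change from B3LYP-D3(BJ)/def2-SVP to ωB97X-D/def2-SVP//B3LYP-D3(BJ)/def2-SVP raises the barrier, counted from the separated molecules, by 3.4 kcal/mol.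

Where does the step lead? In the calculation the overall change is a reaction energy in electronic energy between the separate, relaxed molecules of the two sides at ωB97M-V/def2-TZVP//B3LYP-D3(BJ)/def2-SVP in the gas phase that comes to -96.2 kcal/mol. The blind forecast of -72.0 kcal/mol for the reaction energy in electronic energy between the separate, relaxed molecules of the two sides at ωB97M-V/def2-TZVP//B3LYP-D3(BJ)/def2-SVP in the gas phase lies 24.2 kcal/mol over the calculated value. Along the path itself comes a reaction energy in electronic energy between the minima at the two ends of the path at ωB97M-V/def2-TZVP//B3LYP-D3(BJ)/def2-SVP in the gas phase that comes to -91.0 kcal/mol. Beside it stands a reaction energy in electronic energy between the minima at the two ends of the path at B3LYP-D3(BJ)/def2-SVP in the gas phase that comes to -84.4 kcal/mol.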